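Seeing `N#CC[N:1]=[N+:3]=[N-:5].Brc1ccc(C[C:4]#[CH:9])cc1>>N#CC[n:1]1[n:3][n:5][cH:9][c:4]1Cc1ccc(Br)cc1`, the forecaster judged that neither partner was strongly activated.

The step drawn here, read from left to right, is a 1,3-dipolar cycloaddition of an azide to an alkyne.

Partner A is `N#CC[N:1]=[N+:3]=[N-:5]`, which bears N1, N3 and N5, and partner B is `[CH:9]#[C:4]Cc1ccc(Br)cc1`, which bears C4 and C9.

What can be read off the drawing? N1 carries a cyanomethyl group, N3 links N1 to N5, and N5 is the terminal nitrogen. The triple bond joins C4 to C9. C9 bears a hydrogen, and C4 bears a methylene group that leads to a benzene ring. That ring carries bromine para to the methylene group. Two bonds form, N1-C4 and N5-C9. The product holds a five-membered ring.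

How hard should the climb be? The forecaster reasoned that the methylene group would insulate the ring from the triple bond. It expected the bromine to contribute only mild inductive withdrawal. It expected the cyanomethyl group to lower the frontier orbitals of the azide only somewhat. The alkyne would have to bend, and the azide would have to give up some of its delocalization. Those two costs were what the forecaster thought would set the height of the barrier.

How long should the new bonds be at the transition state? The forecaster assumed that both would still be long. It reasoned that N1 and C4 were the more encumbered pair. It expected N1-C4 to lag slightly and N5-C9 to be somewhat shorter.

What should the transition state look like? The forecaster argued that long bonds and a partly bent alkyne should go with an early transition state. A strongly exothermic step should point the same way.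

Now the height of the climb. The level is ωB97M-V/def2-TZVP//B3LYP-D3(BJ)/def2-SVP in the gas phase, the energies are given in electronic energy with zero-point energy and a barrier is counted from the separated molecules, unless something else is named. One figure for the climb is a 9.0 kcal/mol barrier above the separated molecules, in electronic energy at B3LYP-D3(BJ)/def2-SVP in the gas phase. The figure the calculation settles on is a 16.7 kcal/mol barrier above the separated molecules, in electronic energy with zero-point energy at ωB97M-V/def2-TZVP//B3LYP-D3(BJ)/def2-SVP in the gas phase. The blind forecast of 24.0 kcal/mol for the barrier in electronic energy with zero-point energy above the separated molecules at ωB97M-V/def2-TZVP//B3LYP-D3(BJ)/def2-SVP in the gas phase lies 7.3 kcal/mol over the calculated value.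

What is the climb made of? The electronic distortion energy of partner B at B3LYP-D3(BJ)/def2-SVP in the gas phase, 8.4 kcal/mol, is smaller than that of partner A, 19.0 kcal/mol. Facing these costs stands an electronic interaction energy of -18.3 kcal/mol between the two distorted partners at the transition state at B3LYP-D3(BJ)/def2-SVP in the gas phase. Over the whole step the calculation reports a reaction energy that comes to -71.8 kcal/mol between the separate, relaxed molecules of the two sides, in electronic energy with zero-point energy at ωB97M-V/def2-TZVP//B3LYP-D3(BJ)/def2-SVP in the gas phase.

Next, the saddle point itself. The path has a single stage, and the structure at its top has a single imaginary frequency of 412i cm-1. The optimised geometry has N1-C4 measuring 2.27 Å at the transition state. The forecast of 2.25 Å for N1-C4 is 0.02 Å shorter than the calculated value and counts as a hit. The same geometry has N5-C9 measuring 2.08 Å. The forecast of 2.15 Å for N5-C9 is 0.07 Å longer than the calculated value and counts as a hit. The motion across the saddle point divides between the two bonds: N1-C4 makes up 32% of the stretching of the two forming bonds in the imaginary mode, and N5-C9 makes up 68% of the stretching of the two forming bonds in the imaginary mode. The finished ring holds N1-C4 measuring 1.37 Å at the product end of the path and N5-C9 measuring 1.36 Å.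

Which frontier orbitals face each other? Partner A offers the LUMO of partner A at -1.6 eV at B3LYP-D3(BJ)/def2-SVP, and partner B offers the HOMO of partner B at -6.6 eV at B3LYP-D3(BJ)/def2-SVP. The gap from the HOMO of partner B to the LUMO of partner A at B3LYP-D3(BJ)/def2-SVP, 5.1 eV, is smaller than the gap from the HOMO of partner A to the LUMO of partner B at B3LYP-D3(BJ)/def2-SVP, 7.2 eV.

Two remaining questions need a definition. By bond order is meant the Wiberg bond order in the IAO basis, by charge the IAO charge, at B3LYP-D3(BJ)/def2-SVP.

How does charge move between the partners? Partner A has taken up 0.07 e of charge at the transition state, and partner B has given up 0.07 e of charge at the transition state. On the alkyne side, C4 carries -0.03 e on C4 at the reactant end of the path and 0.01 e on C4 at the transition state. On the azide side, N1 carries -0.29 e on N1 at the reactant end of the path and -0.23 e on N1 at the transition state.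

How far have the bonds come? The saddle point has an N1-C4 bond order of 0.24 and an N5-C9 bond order of 0.35. Inside the partners it has an N3-N5 bond order of 2.10 and a C4-C9 bond order of 2.52. N1-C4 has covered 20% of the way to its product bond order, and N5-C9 has covered 26% of the way to its product bond order. On average the two forming bonds stand at 23% of their change in bond order. The blind forecast that the transition state would be early holds: this is an early transition state.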